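Student: In this step, which bonds are gone on the product side, and which are new?

Tutor: Take the groups on and next to the reacting atoms straight from the drawn reaction, `C[C@@:8]12[C@@H](C(F)(F)C(F)(F)F)C[C@@H:9]([CH:4]=[N:2]1)[N:7]=[N:6]2>>C[C:8]1=[N:2][CH:4]=[CH:9]C[C@@H]1C(F)(F)C(F)(F)F.[N:7]#[N:6]`.

As drawn, from left to right, this step is a retro-Diels-Alder loss of dinitrogen from the bicyclic adduct of an azine and an alkene.

On the left, C8 carries a methyl group and is bonded to N2 and to N6. Its fourth neighbour is a ring carbon bearing a hydrogen and a pentafluoroethyl group. C9 carries a hydrogen and is bonded to N7, to C4 and to a methylene carbon, and that methylene carbon is bonded to the carbon with the pentafluoroethyl group. C4 carries a hydrogen and is double-bonded to N2.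

The reactant is one bicycle with two bridgehead carbons. Three bridges of two atoms each join these bridgeheads, and every ring of the bicycle has six members. One bridge is the nitrogen-nitrogen double bond, one is the carbon-nitrogen double bond, and one is the saturated pair of carbons.

The right-hand side holds two separate molecules: dinitrogen, made of N6 and N7, and a six-membered ring with N2 as its one nitrogen.

Two bonds break, C8-N6 and N7-C9. No new bond joins atoms that were apart in the reactant. C8-N2 rises to a double bond, C4-N2 drops to a single bond, and C9-C4 rises to a double bond. N6-N7, drawn double in the reactant, is the triple bond of dinitrogen.

C8 and C9 are stereocentres in the reactant, and on the product side each is a carbon of a double bond.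

Electronic energies in the gas phase are used throughout; the two levels differ in how the energy is computed, not in the structures: the geometries are those of B3LYP-D3(BJ)/def2-SVP; a reaction energy is the difference between the separate, relaxed molecules of the two sides.

For this step the calculation gives a reaction energy of -38.5 kcal/mol at B3LYP/def2-SVP and of -32.9 kcal/mol at B3LYP-D3(BJ)/def2-SVP; that is a shift of +5.6 kcal/mol.

In this class, with 538 steps counted, the median shift is +5.4 kcal/mol, with eight of ten between +4.8 kcal/mol and +5.9 kcal/mol; this step is among those counted and lies inside that span.

On a further step of the class, the class's rule gives that step's reaction energy at B3LYP-D3(BJ)/def2-SVP as the one at B3LYP/def2-SVP plus 5.4 kcal/mol, usually to within 0.6 kcal/mol, that span's farthest reach from its median; it is the shift's spread that the margin measures: how near either level comes to the true value is another matter.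

Worked on this step, -38.5 kcal/mol plus 5.4 kcal/mol makes -33.1 kcal/mol; the calculation at B3LYP-D3(BJ)/def2-SVP has -32.9 kcal/mol; the difference, 0.2 kcal/mol, is inside the margin.

How often such an estimate holds was counted on some computed cases of the class; for further cases it may hold less often.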